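`C/[N+:3]([O-:5])=[CH:9]/C1CC1.[CH:6]#[CH:2]>>C[N:3]1[O:5][CH:2]=[CH:6][C@H:9]1C1CC1`

`CC(=O)/[CH:9]=[N+:3](/C)[O-:5].[CH:6]#[CH:2]>>CC(=O)[C@@H:9]1[N:3](C)[O:5][CH:2]=[CH:6]1`

The pair shown is made of two reactions of a single class: each time, from left to right as drawn, a 1,3-dipolar cycloaddition of a nitrone to an alkyne.

The cyclopropyl member and the acetyl member both start from the same alkyne, with its triple bond C6-C2, and from a nitrone in which C9 is double-bonded to N3, with the formal positive charge on N3 and the formal negative charge on O5. The right-hand side of each reaction is one neutral molecule with a five-membered ring of N3, O5, C2, C6 and C9. In both reactions, two new bonds form: C9-C6 and O5-C2. C9-N3 drops to a single bond, C6-C2 is a double bond on the right-hand side, and the formal charges are gone. The one changed group is the substituent on C9: cyclopropyl in the cyclopropyl member, acetyl in the acetyl member. On both sides of each reaction, this group sits directly on C9, an atom whose bonds change.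

Either member's reaction energy is a difference between the separate, relaxed molecules of the two sides: right-hand side less left-hand side; lower means more negative or less positive, and a lower member is named only where the two differ by more than 1.0 kcal/mol; the structures of reactants and products were optimised once, at B3LYP-D3(BJ)/def2-SVP, and their harmonic frequencies come from that level too; what is compared throughout is the reaction energy at B3LYP-D3(BJ)/def2-SVP in the gas phase; in the zero-point-corrected energy each molecule's electronic energy is raised by the zero-point energy of its harmonic vibrations. In electronic energy the cyclopropyl member shows a reaction energy of -50.4 kcal/mol, the acetyl member one of -48.0 kcal/mol; the two differ by 2.4 kcal/mol, with the cyclopropyl member the lower. Taken in the zero-point-corrected energy, the reaction energy is -45.6 kcal/mol in the cyclopropyl member's case and -43.9 kcal/mol in the acetyl member's: a difference of 1.7 kcal/mol, and the cyclopropyl member lies lower. The acetyl member's reaction energy less the cyclopropyl member's equals the energy of an exchange on paper, in which the acetyl member's reaction runs forwards and the cyclopropyl member's backwards. The cyclopropyl member's reaction energy shifts by +4.8 kcal/mol between electronic energy and the zero-point-corrected energy; the acetyl member's shifts by +4.1 kcal/mol; the difference was +2.4 kcal/mol and becomes +1.7 kcal/mol: a change of 0.7 kcal/mol. In this class, where 482 pairs of 461 reactions are counted, this change of the kind of energy shifts a reaction energy by 3.9 kcal/mol and the difference within a pair by 0.2 kcal/mol, median sizes; in eight pairs out of ten the difference changes by at most 0.4 kcal/mol; a lower member can be named in electronic energy in 315 pairs: in the zero-point-corrected energy the same member is lower in 305, the other in none, and the call is too close in 10; the pairs counted for the class include this pair. Given a further pair from this class, estimate the difference in the zero-point-corrected energy by the one in electronic energy; eight times out of ten the two lie within 0.4 kcal/mol; in 305 of the 315 ranked pairs the lower member stays the same; for a single reaction energy the median shift is 3.9 kcal/mol: at least twice a difference's 0.2 kcal/mol; the 0.4 kcal/mol reflects how the differences scatter, not how accurate the harmonic treatment is. For this pair the rule is off by 0.7 kcal/mol, a miss outside the 0.4 kcal/mol that covers eight pairs in ten; the ranking is the same both times: the cyclopropyl member lies lower in electronic energy and in the zero-point-corrected energy.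

How often such an estimate holds was counted on some computed cases of the class; for further cases it may hold less often.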